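Exam question: how far does the barrier of the step `c1ccc(-[c:8]2nc[cH:7][n:9][n:4]2)cc1.FC(F)C[C:1]#[CH:2]>>FC(F)C[c:1]1[c:8](-c2ccccc2)nc[cH:7][cH:2]1.[N:9]#[N:4]` differ from one level of theory to another?

The bonds to be made are C8-C1 and C7-C2, and the bonds to be broken are C8-N4 and N9-C7. In the six-membered ring of `c1ccc(-[c:8]2nc[cH:7][n:9][n:4]2)cc1`, C8 carries the phenyl group and is bonded to N4, N4 is bonded to N9, and N9 is bonded to C7. C8 and C7 stand opposite each other in that ring. The alkyne `[CH:2]#[C:1]CC(F)F` brings C1, which bears the difluoroethyl chain, and the terminal carbon C2. C1 is joined to C8 and C2 to C7, so a new six-membered ring closes, with one nitrogen in it: `FC(F)Cc1cccnc1-c1ccccc1`. N4 and N9 stay bonded to each other and leave the ring as `N#N`. As drawn, from left to right, this step is a Diels-Alder reaction of a triazine or pyridazine with an alkyne in which dinitrogen leaves in the same kinetic step. From the saddle point the path followed at this level leads down to the aromatic ring and dinitrogen and passes the bicyclic adduct's geometry without stopping at a minimum.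

The saddle point and the minima on both sides were optimised at B3LYP-D3(BJ)/def2-SVP, and every other level is a single point on those structures. What does each of the other levels do to the barrier? What barrier stands at each level? And what becomes of the reaction energy? Unless something else is named, barriers are counted from the separated molecules and given in electronic energy, in the gas phase, at B3LYP-D3(BJ)/def2-SVP.

The shifts come first. The opening comparison changes the basis set and keeps the rest of the level's name. Set against B3LYP-D3(BJ)/def2-SVP, B3LYP-D3(BJ)/def2-TZVP//B3LYP-D3(BJ)/def2-SVP raises the barrier, counted from the separated molecules, by 3.3 kcal/mol; both barriers are in electronic energy in the gas phase. The next two levels share that basis set and carry other functionals. Set against B3LYP-D3(BJ)/def2-SVP, M06-2X/def2-TZVP//B3LYP-D3(BJ)/def2-SVP raises the barrier, counted from the separated molecules, by 4.9 kcal/mol; both barriers are in electronic energy in the gas phase. Set against B3LYP-D3(BJ)/def2-SVP, PBE0-D3(BJ)/def2-TZVP//B3LYP-D3(BJ)/def2-SVP moves the barrier, counted from the separated molecules, by 0.6 kcal/mol: the two values count as about the same; both barriers are in electronic energy in the gas phase. The remaining level keeps the basis set of the geometry's own level and carries another functional. Set against B3LYP-D3(BJ)/def2-SVP, ωB97X-D/def2-SVP//B3LYP-D3(BJ)/def2-SVP raises the barrier, counted from the separated molecules, by 3.1 kcal/mol; both barriers are in electronic energy in the gas phase.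

What, then, are the barriers themselves? Taking the levels in the same order, keeping the structures of the saddle point and of the minima on both sides as B3LYP-D3(BJ)/def2-SVP gave them, the barrier in electronic energy above the separated molecules in the gas phase is 18.8 kcal/mol at B3LYP-D3(BJ)/def2-SVP, 22.1 kcal/mol at B3LYP-D3(BJ)/def2-TZVP, 23.7 kcal/mol at M06-2X/def2-TZVP, 18.2 kcal/mol at PBE0-D3(BJ)/def2-TZVP and 21.9 kcal/mol at ωB97X-D/def2-SVP.

Now the reaction energies, taken between the two starting molecules on one side and the new ring and dinitrogen on the other. The calculation has a reaction energy of -94.3 kcal/mol in electronic energy between the separate, relaxed molecules of the two sides at B3LYP-D3(BJ)/def2-SVP in the gas phase. Next comes a reaction energy of -93.9 kcal/mol in electronic energy between the separate, relaxed molecules of the two sides at B3LYP-D3(BJ)/def2-TZVP//B3LYP-D3(BJ)/def2-SVP in the gas phase. For the third level the entry is a reaction energy of -95.5 kcal/mol in electronic energy between the separate, relaxed molecules of the two sides at M06-2X/def2-TZVP//B3LYP-D3(BJ)/def2-SVP in the gas phase. The fourth level brings a reaction energy of -94.7 kcal/mol in electronic energy between the separate, relaxed molecules of the two sides at PBE0-D3(BJ)/def2-TZVP//B3LYP-D3(BJ)/def2-SVP in the gas phase. The series closes with a reaction energy of -96.9 kcal/mol in electronic energy between the separate, relaxed molecules of the two sides at ωB97X-D/def2-SVP//B3LYP-D3(BJ)/def2-SVP in the gas phase.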